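Bonds to make and bonds to take down, by label, in `CC(=O)Oc1cccc([C:3]#[N+:8][S-:9])c1.N#C[C:1]#[C:5]C#N>>CC(=O)Oc1cccc(-[c:3]2[n:8][s:9][c:5](C#N)[c:1]2C#N)c1`. The step drawn here, read from left to right, is a 1,3-dipolar cycloaddition of a nitrile sulfide to an alkyne. Two bonds form: C3-C1 and S9-C5. Nothing breaks outright: C3-N8 and C1-C5 each stay bonds, drawn triple on the left and as ring bonds on the right.

Now the partners, so I can find my way back to this later. The nitrile sulfide is a benzene ring with two substituents meta to each other: an acetate ester group, joined to the ring through its single-bonded oxygen, and the dipole, joined through C3. C3 carries that benzene ring and has a triple bond to N8. N8 carries the formal plus charge, and S9, bonded only to N8, carries the formal minus charge. So the open ends of the dipole are C3 and S9, with N8 in the middle.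

The alkyne is dicyanoacetylene, a chain of four carbons with a nitrogen at each end. C1 and C5 share the triple bond, and each of them carries one cyano group. Swapping C1 and C5 gives the same product as drawn.

The product holds one new five-membered ring, made of nitrogen, sulfur and three carbons, with no formal charges left. C3 now bears the benzene ring, N8 and C1; S9 bears N8 and C5; C1 and C5 keep their cyano groups, and the acetate ester group is untouched.

Both barriers are electronic energies in the gas phase, counted from the complex of the two partners, on geometries from B3LYP-D3(BJ)/def2-SVP. The two molecules first bind to a complex that lies 8.2 kcal/mol below them at B3LYP-D3(BJ)/def2-SVP; from the separated molecules the saddle point stands at 1.0 kcal/mol: the barriers here count from the complex, where the climb starts. One caution: in a basis of this size each partner borrows the other's basis functions once the two are close, which lowers the complex and the transition state by a few kcal/mol against the separated molecules (basis-set superposition). 9.2 kcal/mol at B3LYP-D3(BJ)/def2-SVP, 8.5 kcal/mol at B3LYP-D3(BJ)/def2-TZVP: this step's barrier moves by -0.7 kcal/mol between the two. For that change the class's median is +0.5 kcal/mol over 363 steps computed alike; eight of ten lie between -0.4 kcal/mol and +1.0 kcal/mol; this step lies under the lower end of that span. A small median move, +0.5 kcal/mol: what counts on a next step of this class computed alike is the allowance, 0.9 kcal/mol around the barrier at B3LYP-D3(BJ)/def2-SVP with the median added: it held in eight of ten or more of these steps. On this step itself 9.2 kcal/mol with the median added gives 9.7 kcal/mol, 1.2 kcal/mol from the 8.5 kcal/mol at B3LYP-D3(BJ)/def2-TZVP: outside that allowance; without the median added the miss is 0.7 kcal/mol; this step is one of the 363 steps counted.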